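`N#C[C:3]([CH:7]=[CH2:8])=[CH2:6].C[C:4](c1ccccc1)=[S:2]>>C[C@@:4]1(c2ccccc2)[CH2:8][CH:7]=[C:3](C#N)[CH2:6][S:2]1`

`C[C:3]([CH:7]=[CH2:8])=[CH2:6].C[C:4](c1ccccc1)=[S:2]>>C[C:3]1=[CH:7][CH2:8][C@@:4](C)(c2ccccc2)[S:2][CH2:6]1`

The two reactions drawn here belong to one class: read from left to right, each is a hetero-Diels-Alder reaction of a diene with a thiocarbonyl compound.

The cyano member and the methyl member use the same thiocarbonyl compound, in which C4 carries a methyl group and a phenyl ring and is double-bonded to S2. The partner in each is a diene with four carbons in its chain: C6 and C8 are its two ends, C3 and C7 its two inner carbons, and C7-C3 is the single bond joining its two double bonds.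

Two bonds form in each reaction, C8-C4 and C6-S2, tying the ends of the diene to the two atoms of the thiocarbonyl group. No bond breaks. C4-S2, C3-C6 and C8-C7 each drop to a single bond, and C7-C3 rises to a double bond.

The one change between the two reactions is the group on C3: a cyano group in the cyano member, a methyl group in the methyl member. C3 takes on no new bond itself. It stands directly next to C6, which bonds to S2, and two bonds away from C8, which bonds to C4.

Each product is a six-membered ring made of S2, C6, C3, C7, C8 and C4. C4 is now a stereocentre that keeps its methyl group and phenyl ring, and the varied group stays on C3.

All barriers here are electronic energies in the gas phase; the zero of both barriers is the separated molecules; two barriers that lie 1.0 kcal/mol or less apart count as too close to call; no structure is optimised anew for either level: the geometries are those of B3LYP-D3(BJ)/def2-SVP.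

The barriers at M06-2X/def2-TZVP are 11.5 kcal/mol for the cyano member and 13.2 kcal/mol for the methyl member; the gap is 1.7 kcal/mol, and the lower barrier is the cyano member's.

The cyano member's barrier stands at 13.2 kcal/mol and the methyl member's at 14.0 kcal/mol at ωB97M-V/def2-TZVP; at 0.8 kcal/mol apart the two are too close to call.

Going from M06-2X/def2-TZVP to ωB97M-V/def2-TZVP, the barrier of the cyano member moves by +1.7 kcal/mol, that of the methyl member by +0.8 kcal/mol; the gap between the two, counted as the methyl member's barrier less the cyano member's, changes from +1.7 kcal/mol to +0.8 kcal/mol, by 0.9 kcal/mol.

Over 31 counted pairs, made of 52 reactions of this class, the same change of level moves a barrier by 0.7 kcal/mol in the median and a pair's gap by 0.1 kcal/mol, sizes without sign; eight of ten gaps move by 0.2 kcal/mol or less; of the 16 pairs whose gap is called at M06-2X/def2-TZVP, the order at ωB97M-V/def2-TZVP is the same in 14, the reverse in none and too close to call in 2; this pair is among those counted.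

For a further pair of this class, the gap at M06-2X/def2-TZVP carries over to ωB97M-V/def2-TZVP as it is, within 0.2 kcal/mol in eight cases of ten; against a gap's 0.1 kcal/mol, a barrier's own median move is 0.7 kcal/mol: twice as much or more; what is counted is what the change of level does to a pair's gap, not the error of either level.

Here the gap moves by 0.9 kcal/mol, which is beyond the allowance of 0.2 kcal/mol; and the order that is called at M06-2X/def2-TZVP cannot be called at ωB97M-V/def2-TZVP.

How often such an estimate holds was counted on some computed cases of the class; for further cases it may hold less often.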